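`COC(=O)[C:5]1=[C:4](C(=O)OC)[CH2:6][C:7](=[O:8])[CH2:9]1`

No bond between new partners has to be made in this reaction, and two bonds have to be broken, C6-C7 and C9-C7: `COC(=O)[C:5]1=[C:4](C(=O)OC)[CH2:6][C:7](=[O:8])[CH2:9]1>>COC(=O)[C:5]([C:4](C(=O)OC)=[CH2:6])=[CH2:9].[C-:7]#[O+:8]`. The step drawn here, read from left to right, is a cheletropic loss of carbon monoxide from a cyclic ketone to a diene. The reactant is a five-membered ring of carbon atoms, read round as C4, C5, C9, C7 and C6. C7 is the carbonyl carbon of the ketone and carries O8 by a double bond. C6 and C9 are methylene groups, each with two hydrogens, and they are the two ring neighbours of C7. C4 and C5 are joined by the one carbon-carbon double bond of the ring; C4 is bonded to C6, and C5 to C9. Each of C4 and C5 bears a methyl ester group, attached through the carbonyl carbon of that ester. Read from C7 in either direction round the ring, the sequence is the same: a methylene group, then a carbon bearing an ester group. Two bonds break, C6-C7 and C9-C7, and these are the two ring bonds at the carbonyl carbon. C7 departs with O8 and with no other atom. No pair of atoms unbonded in the reactant becomes bonded: the other four changes are changes of order between atoms already joined. C6-C4 rises to a double bond, and so does C5-C9, while C4-C5 drops to a single bond. C7-O8, a double bond in the ketone, rises to a triple bond, drawn with a formal negative charge on C7 and a formal positive charge on O8. No hydrogen atom changes its partner, and the ester groups hold none of the bonds that change. In this class one molecule passes through the saddle point; level, geometries and harmonic frequencies: B3LYP-D3(BJ)/def2-SVP, gas phase; both barriers count from the reactant at its lowest located minimum. The energy that vibrations keep at absolute zero, the zero-point energy, differs between starting point and saddle point: that difference is added. The barrier goes from 52.9 kcal/mol in electronic energy to 50.7 kcal/mol with zero-point energy: by -2.2 kcal/mol. Over 383 counted reactions of the class: a median of -2.5 kcal/mol, -2.8 kcal/mol to -2.3 kcal/mol for four in five. A margin of 0.3 kcal/mol around the electronic barrier less 2.5 kcal/mol took in at least four in five of these reactions: keep it for a further reaction. Here: 50.4 kcal/mol with the median correction, 50.7 kcal/mol by the calculation: 0.3 kcal/mol apart, inside the margin.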